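`CO[C:6](=O)[C@:3]1(C)[CH:1]=[CH:7][C:5](c2ccc(Cl)cc2)=[CH:4]1`

We begin at C3, the ring carbon that carries both a methyl group and the ester carbon C6. Its ring neighbours are C1 and C4. C4 has one hydrogen, and next to it sits C5 with the chlorophenyl group, while C7 closes the five-membered ring between C5 and C1. On the board the step is `CO[C:6](=O)[C@:3]1(C)[CH:1]=[CH:7][C:5](c2ccc(Cl)cc2)=[CH:4]1>>CO[C:6](=O)[C@@H:4]1[C:3](C)=[CH:1][CH:7]=[C:5]1c1ccc(Cl)cc1`.

Setting the two sides against each other, we see that C6-C3 breaks and C6-C4 forms. As drawn, C3-C1 rises to a double bond and C5-C7 rises to a double bond, while C4-C5 drops to a single bond and C7-C1 drops to a single bond. On the right, C3 keeps its methyl group, C4 holds the ester group and its hydrogen, and C5 keeps the chlorophenyl group.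

As drawn, from left to right, this step is a [1,5]-sigmatropic shift of an acyl group around a cyclopentadiene ring.

The forecaster reasoned that the shift would run through a single transition state with C6 bridging C3 and C4, partly bonded to both. The forecaster argued that the methyl group on C3 and the aryl group on C5 would be spectators, so nothing should force the two bonds out of concert. It expected a transition state roughly midway, with bond breaking and bond forming running together. The forecaster reasoned that the carbonyl could accept electron density from the ring in the bridged geometry, and it expected a barrier below that of a methyl walk yet above that of a hydrogen shift.

Two conventions come before we walk the path. Barriers are counted from the minimum at the reactant end of the path; unless something else is named they are given in electronic energy, in the gas phase, at B3LYP-D3(BJ)/def2-SVP. Bond orders are Wiberg bond orders in the IAO basis and charges are IAO charges.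

We watch C6 and its distances to C3 and C4. 1% into the stretch of the path in which the bonds change, the electronic energy at B3LYP-D3(BJ)/def2-SVP in the gas phase stands at 7.9 kcal/mol above the minimum at the reactant end of the path; C6-C4 is 2.27 Å long (bond order 0.06), C6-C3 is 1.56 Å long (0.87).

Where does the transition state lie? The transition state lies at 55% of the stretch of the path in which the bonds change. The blind forecast that the transition state would be central holds: judged by how far the bond changes have come at the transition state, 49% on average (under 40% early, over 60% late), the transition state is central; the per cent of the stretch says where it lies on the way, which is another measure.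

Now the shape of the path as a whole. The blind forecast that the path would run in one stage holds: along the path the bonds change in one stage.

Do C6-C3 and C6-C4 change together or one after the other? C6-C4 is half changed at 56% of the stretch of the path in which the bonds change; C6-C3 is half changed at 54% of that stretch. The blind forecast that the two bonds would change together along the path is left without a verdict here.

The climb to the saddle comes out as a barrier of 29.6 kcal/mol in electronic energy above the minimum at the reactant end of the path at ωB97M-V/def2-TZVP//B3LYP-D3(BJ)/def2-SVP in the gas phase. Beside it stands a barrier of 26.8 kcal/mol in electronic energy above the minimum at the reactant end of the path at B3LYP-D3(BJ)/def2-SVP in the gas phase. The blind forecast of 27.0 kcal/mol for the barrier in electronic energy above the minimum at the reactant end of the path at B3LYP-D3(BJ)/def2-SVP in the gas phase lies 0.2 kcal/mol over the calculated value and counts as a hit.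

On the other side of the saddle we look again at C6, C3 and C4. 77% into the stretch of the path in which the bonds change, the electronic energy at B3LYP-D3(BJ)/def2-SVP in the gas phase stands at 14.4 kcal/mol above the minimum at the reactant end of the path; C6-C4 is 1.65 Å long (bond order 0.79), C6-C3 is 2.09 Å long (0.13).

The point at 77% of that stretch is not the path's end: its energy stands 20.4 kcal/mol above the minimum at the product end of the path. The step carries a reaction energy of -6.0 kcal/mol in electronic energy between the minima at the two ends of the path at B3LYP-D3(BJ)/def2-SVP in the gas phase.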